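Take this reaction: `C=[C:2]1[C:6](=O)[C:1](C)(C)[C:3]1(C)C>>C[C:1](C)=[C:3](C)C.C=[C:2]=[C:6]=O`. This step is classed by the bonds that change in it: two carbon-carbon bonds break and two carbon-carbon single bonds become double bonds; the other members are steps that start from one molecule, taken from two public data sets and computed anew, that share this pattern. In the steps of one class the same bonds change and the same ones share an atom; the members have at most 10 non-hydrogen atoms.

The bonds that have to be broken are C1-C6 and C2-C3. Does any bond have to be made between atoms that start apart? None does: C1-C3 and C2-C6 are already single bonds in the reactant, and each rises to a double bond.

What are you looking at in the reactant? It is a single molecule, a cyclobutanone, with a four-membered carbon ring that runs C2, C6, C1, C3 and back to C2. C6 is the ketone carbon and bears the oxygen by a double bond. C2, its neighbour in the ring, bears an exocyclic methylene group, also by a double bond. C1 and C3 are bonded to each other, and each of them bears two methyl groups.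

Which atoms do the two breaking bonds join? C1-C6 joins a dimethyl carbon to the ketone carbon, and C2-C3 joins the methylene-bearing carbon to the other dimethyl carbon. The two bonds share no atom.

What do you have at the end? Two molecules. One is tetramethylethene, whose new C1-C3 double bond has two methyl groups on each carbon. The other is a chain of three cumulated double bonds, from the methylene carbon to C2, from C2 to C6, and from C6 to oxygen.

At the saddle point, the reacting atoms C1, C3, C2 and C6 form a ring of four atoms.

In this class one molecule passes through the saddle point; its barriers here are measured from the minimum at the reactant end of the path, at B3LYP-D3(BJ)/def2-SVP, gas phase, on that level's own geometries and harmonic frequencies. At absolute zero the vibrations still hold energy, the zero-point energy; its change up to the saddle point corrects the electronic barrier. In electronic energy the barrier is 55.1 kcal/mol, with zero-point energy 52.0 kcal/mol: this step's correction comes to -3.1 kcal/mol. 63 steps of the class are counted: their median correction is -3.1 kcal/mol, and four of five run from -4.4 kcal/mol to -2.0 kcal/mol; this step's correction lies inside that range. With only the electronic barrier of a further step in hand: take off 3.1 kcal/mol, keep 1.3 kcal/mol as margin; at least four of five counted steps lay inside. Applied here the rule yields 52.0 kcal/mol, the calculation 52.0 kcal/mol; that leaves 0.0 kcal/mol, which is inside the margin.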